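`CCC[C:8]#[C:4][CH2:3][N+:9](C)(C)[O-:1]`

The bonds to be made and broken are C8-O1 and C3-N9, as `CCC[C:8]#[C:4][CH2:3][N+:9](C)(C)[O-:1]>>CCC[C:8](=[C:4]=[CH2:3])[O:1][N:9](C)C` has them. As drawn, from left to right, this step is a [2,3] shift of propargylamine N-oxides to O-allenyl hydroxylamines. The reactant is a neutral molecule with two formal charges: N9 is positive and carries two methyl groups, the methylene carbon C3 and O1, and O1 is negative. C3 is joined to C4, one end of the carbon-carbon triple bond. C8, the other end, carries a propyl chain. In the reactant, O1 is bonded to N9 alone; C8-O1 forms, and O1 ends up on C8. C3-N9 breaks, which leaves N9 neutral, with its two methyl groups and O1 as its partners. C8-C4 is triple in the reactant and double in the product, and C4-C3 rises to a double bond. The product is an allene: C8, C4 and C3 stand in a row joined by two double bonds, with C4 in the middle bearing no substituent and C3 a methylene end. C8 bears the propyl chain and O1, and O1 links C8 to N9. The product carries no formal charges. All barriers rest on electronic energies from B3LYP-D3(BJ)/def2-SVP; nothing was optimised in a solvent model: the gas-phase geometries are kept, and the energy in such a model is computed on them as they are; each barrier stands above the reactant at its lowest located minimum. This step's barrier stands at 18.0 kcal/mol in a conductor-like polarizable continuum model of acetonitrile and at 16.3 kcal/mol in the SMD (solvation model based on density) continuum model of acetonitrile; that makes a shift of -1.7 kcal/mol. Among the steps counted for the class, 36 in all, the median of the shifts is -1.1 kcal/mol, and -1.7 kcal/mol to -0.8 kcal/mol is the span of eight in ten; this step, itself not counted, lies at the lower edge of that span. Turning to a further step of this class, take 1.1 kcal/mol off the value in the conductor-like model of acetonitrile, and the result estimates that step's barrier in the SMD model of acetonitrile; the margin that goes with the estimate is 0.6 kcal/mol, the span's greatest distance from the median; that margin is on the change of model alone; at 0.6 kcal/mol the margin is over half of the median's 1.1 kcal/mol: the rule says which way the barrier shifts rather than how far. With this step's own numbers the rule reads 18.0 kcal/mol less 1.1 kcal/mol, or 16.9 kcal/mol, while the SMD model of acetonitrile gives 16.3 kcal/mol, a distance of 0.6 kcal/mol, inside the margin; without the 1.1 kcal/mol of the rule the gap is 1.7 kcal/mol. On the same geometries the more reliable ωB97M-V/def2-TZVP puts this step's gas-phase barrier 9.6 kcal/mol higher than B3LYP-D3(BJ)/def2-SVP does.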